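In `[H]/N=C\[CH:5]=[O:3].C1[CH2:2][CH:9]1[OH:8]>>[H]/N=C\[CH:5]([OH:3])[CH2:2]C[CH:9]=[O:8]`, with C2-C5 and H8-O3 to be made and C9-C2 and O8-H8 to be broken, how high is the barrier, and what margin belongs on an estimate for a further step of this class? In this step, as in every member of its class, a carbon-carbon bond forms, a hydrogen-oxygen bond forms, a carbon-carbon bond breaks, a hydrogen-oxygen bond breaks, a carbon-oxygen single bond becomes a double bond and a carbon-oxygen double bond becomes a single bond; the members are steps that start from two molecules, all from a public data set and recomputed here. For the class it counts which bonds change and which of them share an atom, nothing else in the molecules; no member has more than 10 non-hydrogen atoms.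

One reactant is an aldehyde with an imine group on its carbonyl carbon: C5 carries O3 by a double bond, one hydrogen and the imine carbon, whose nitrogen bears a hydrogen. The other reactant is cyclopropanol, a three-membered ring of C9, C2 and one unlabelled methylene carbon. C9 carries one hydrogen and the hydroxyl oxygen O8, and O8 carries H8. C2 is a methylene carbon with two hydrogens, bonded to C9 and to the unlabelled ring carbon. C9-C2 breaks, so the ring opens, and C2 bonds to the carbonyl carbon through the new bond C2-C5. O8-H8 breaks and H8-O3 forms, which places H8 on O3. C9-O8 rises to a double bond, and C5-O3 drops to a single bond. At the saddle point the reacting atoms C5, C2, C9, O8, H8 and O3 form a ring of six atoms. What is new in the product is an open carbon chain: C5 now bears a hydroxyl group, made up of O3 and the former H8, and C2, and C9 ends the chain as an aldehyde carbon.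

In this class two molecules meet at the saddle point; level, geometries and harmonic frequencies: B3LYP-D3(BJ)/def2-SVP; ideal gases, 298.15 K, 1 atm each; barriers count from the separated molecules. A Gibbs free energy of activation adds to the electronic barrier the changes in zero-point energy, thermal enthalpy and, times minus the temperature, entropy. This step's barrier is 19.9 kcal/mol in electronic energy and 31.1 kcal/mol in free energy: a correction of +11.2 kcal/mol. +13.1 kcal/mol is the entropy term by itself: where two molecules moved and turned freely, one unit does so at the saddle point, and the rest has become vibration. 109 steps of the class are counted: their median correction is +10.8 kcal/mol, and four of five run from +9.4 kcal/mol to +12.7 kcal/mol; this step's correction lies inside that range. The rule to carry over: electronic barrier plus 10.8 kcal/mol gives the barrier in free energy, within 1.9 kcal/mol for at least four in five counted steps. 19.9 kcal/mol plus 10.8 kcal/mol makes 30.7 kcal/mol; computed: 31.1 kcal/mol; the gap, 0.4 kcal/mol, lies inside the margin. B3LYP-D3(BJ)/def2-SVP puts this step's electronic barrier too low: on the same geometries ωB97M-V/def2-TZVP gives 27.7 kcal/mol.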